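Student: Which bonds change when this compound with a charged nitrogen next to an oxygen breaks up, and how high is the barrier?

Tutor: Take the groups as the drawing shows them: `C[N+:4](C)([C@H:6](C=O)[CH3:7])[O-:2]>>O=C[CH:6]=[CH2:7].C[N:4](C)[OH:2]`. N4 carries four groups: two methyl groups, the oxygen O2 and the carbon C6. It bears a formal positive charge. O2 is bonded to N4 alone and bears a formal negative charge. C6 is the carbon on N4, and besides N4 it carries one hydrogen, a formyl group and the carbon C7. These are four different groups, and the drawing marks the configuration at C6. C7 is a methyl carbon with three hydrogens, and H7 is one of them.

Now count along the skeleton from O2 through N4, C6 and C7 to H7: four bonds separate that oxygen from that hydrogen.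

Next, look at the right of the arrow, where two molecules stand. One is `C[N:4](C)[OH:2]`. Here N4 is a neutral nitrogen that keeps its two methyl groups and its oxygen, and O2 now bears the former H7. The other is `[CH2:7]=[CH:6]C=O`. Here C6 keeps its own hydrogen and its formyl group, and C7 keeps two hydrogens as a methylene end. C6 and C7 are joined by a double bond, and the stereocentre at C6 is gone.

Set the two sides against each other. H7 ends up on the oxygen, and the nitrogen is no longer attached to the carbon skeleton. One bond forms and two bonds break, and the carbon-carbon bond between the two former neighbours of the nitrogen and the hydrogen gains double-bond character. The formal charges of the left side are absent on the right. The formyl group has the same carbon-oxygen double bond on both sides.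

The saddle point of this step has the formyl group s-trans to the forming C6-C7 double bond. How high does it stand?

No structure was relaxed in a solvent: each number there rests on single points at the gas-phase geometries and is set against the gas phase; energies are electronic, at B3LYP-D3(BJ)/def2-SVP, the barrier counted from the minimum at the reactant end of the path; 0.5 kcal/mol or less counts as about the same. For this step the calculation finds a barrier of 10.4 kcal/mol in the gas phase. With the conductor-like model, acetonitrile raises the barrier by 4.1 kcal/mol; toluene raises it by 2.2 kcal/mol. With SMD, acetonitrile raises the barrier by 3.2 kcal/mol; toluene raises it by 1.1 kcal/mol. Between the conductor-like model and SMD the barrier differs most for toluene: by 1.1 kcal/mol, SMD's being the lower. Charges are IAO charges. The named atoms are the oxygen O2, the nitrogen N4, the carbons C6 and C7 and the hydrogen H7: H7-O2 forms, H7-C7 breaks, C6-N4 breaks, and C7-C6 rises to a double bond. The named atoms bear 0.29 e less charge, whatever its sign, at the transition state than at the reactant end of the path. Of every 100 steps computed alike whose named atoms bear over 0.10 e less charge, signs aside, at the transition state, acetonitrile in the conductor-like model lowers the barrier in 31, leaves it about the same in 36 and raises it in 33: this step is one of the 33 with the higher barrier; in SMD acetonitrile raises this step's barrier. For steps of this kind the more reliable ωB97M-V/def2-TZVP puts the gas-phase barrier about 9 kcal/mol higher than B3LYP-D3(BJ)/def2-SVP does, which would make it about 19 kcal/mol for this step.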